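What does the transition state of `C[Si:8]Cl.C[SiH3:5]>>C[Si@@H:8](Cl)[SiH2:5]C` look like, and how high is its barrier?

The forecaster pictured Si8 as a divalent silicon with a filled lone pair and an empty p orbital. As drawn, from left to right, this step is an insertion of a silylene into the Si-H bond of a hydrosilane. The silylene in this step bears a hetero atom on its silicon. Partner A is `C[Si:8]Cl`, which bears Si8, and partner B is `C[SiH3:5]`, which bears Si5 and H5.

Let us take your question in this order: structures, geometry, charge, energy. Read the drawing closely. Si8 carries a methyl group and a chlorine and has no hydrogen. Si5 carries a methyl group and three hydrogens, and H5 is one of those three. In the product, Si8 is bonded to Si5, to the former H5, to the methyl group and to the chlorine. So two bonds form, Si8-Si5 and Si8-H5, and one breaks, Si5-H5.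

The forecaster reasoned that the empty orbital on Si8 would accept electron density from the Si5-H5 bond. It thought the chlorine lone pairs would donate into that same orbital and damp the electrophilicity of the silylene. It expected a barrier above a weakly bound complex of the two partners and guessed a figure for it. At the transition state the forecaster expected Si5-H5 to be stretched from its normal length. It expected Si8-H5 to be still long. The forecaster concluded that the transition state would be early since bond breaking should be incomplete and both new bonds should be distant from their product lengths.

Now to the calculation, one item at a time. The transition state is a saddle point with a single imaginary frequency of 382i cm-1, and the path runs in one stage. Of the stretching of the three forming and breaking bonds in the imaginary mode, Si5-H5 makes up 67%.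

Take the bond that breaks. The path opens with an Si5-H5 distance of 1.53 Å at the reactant end of the path, then comes an Si5-H5 distance of 1.74 Å at the transition state. The forecast of 1.65 Å for Si5-H5 came out 0.09 Å too short, which counts as a hit.

Now the new bond to hydrogen. The optimised structures give an Si8-H5 distance of 1.49 Å at the product end of the path and an Si8-H5 distance of 1.69 Å at the transition state. The forecast of 1.75 Å for Si8-H5 came out 0.06 Å too long, which counts as a hit. Si8-H5 at the transition state, 1.69 Å, is shorter than Si5-H5, 1.74 Å.

The remaining bond joins the two silicon atoms, and the calculation has an Si8-Si5 distance of 2.41 Å at the transition state and an Si8-Si5 distance of 2.35 Å at the product end of the path.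

That leaves the look of the transition state as a whole, and for this we need a measure of bond change. A word on that measure: the charges are IAO charges and the bond orders are of Wiberg's kind, in the IAO basis, at B3LYP-D3(BJ)/def2-SVP. The computed values are Si8-Si5 with a bond order of 0.63 at the transition state, Si8-H5 with a bond order of 0.59 and Si5-H5 with a bond order of 0.36. Si8-H5 and Si5-H5 are about equally far along at the transition state. The three forming and breaking bonds have made 56% of their change in bond order on average at the transition state. The blind forecast that the transition state would be early does not hold: this is a central transition state.

Then comes the question of how charge is shared out. The frontier orbitals of the partners enter here, with the HOMO of partner B at -8.9 eV at B3LYP-D3(BJ)/def2-SVP and the LUMO of partner A at -2.6 eV at B3LYP-D3(BJ)/def2-SVP. The gap from the HOMO of partner B to the LUMO of partner A at B3LYP-D3(BJ)/def2-SVP, 6.3 eV, is smaller than the gap from the HOMO of partner A to the LUMO of partner B at B3LYP-D3(BJ)/def2-SVP, 7.4 eV. Along the path, partner A has taken up 0.11 e of charge at the transition state.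

Now your second question, the height of the climb. It helps to split the climb into what each partner pays and what the two get back. First the convention: unless something else is named, an energy here is an electronic energy at ωB97M-V/def2-TZVP on geometries from B3LYP-D3(BJ)/def2-SVP in the gas phase, and a barrier is counted from the complex of the two partners. For the payment, the electronic distortion energy of partner A at B3LYP-D3(BJ)/def2-SVP in the gas phase, 1.6 kcal/mol, is smaller than that of partner B, 21.8 kcal/mol. Between the distorted partners the calculation has an electronic interaction energy of -18.4 kcal/mol between the two distorted partners at the transition state at B3LYP-D3(BJ)/def2-SVP in the gas phase. The 1.6 kcal/mol of electronic energy to distort partner A, the 21.8 kcal/mol of electronic energy to distort partner B and the electronic interaction energy of -18.4 kcal/mol between them add up to the barrier of 5.0 kcal/mol in electronic energy above the separated molecules at B3LYP-D3(BJ)/def2-SVP in the gas phase.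

Beyond the saddle point lies the product, with a reaction energy of -37.8 kcal/mol in electronic energy between the minima at the two ends of the path at ωB97M-V/def2-TZVP//B3LYP-D3(BJ)/def2-SVP in the gas phase. The climb itself comes out as a 9.2 kcal/mol barrier in electronic energy above the complex of the two partners at ωB97M-V/def2-TZVP//B3LYP-D3(BJ)/def2-SVP in the gas phase. The blind forecast of 10.0 kcal/mol for the barrier in electronic energy above the complex of the two partners at ωB97M-V/def2-TZVP//B3LYP-D3(BJ)/def2-SVP in the gas phase came out 0.8 kcal/mol too high, which counts as a hit.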